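The path starts from two molecules, `C=[N+]1CCC(=O)[N-]1` and `CC#Cc1c(F)c(F)c(F)c(F)c1F`. As drawn, the whole step reads `O=C1CC[N+:1](=[CH2:4])[N-:2]1.C[C:8]#[C:5]c1c(F)c(F)c(F)c(F)c1F>>C[C:8]1=[C:5](c2c(F)c(F)c(F)c(F)c2F)[CH2:4][N:1]2CCC(=O)[N:2]21`. As drawn, from left to right, this step is a 1,3-dipolar cycloaddition of an azomethine imine to an alkyne.

The nitrogen-bearing molecule holds a five-membered ring made up of a carbonyl carbon, two methylene groups and two adjacent nitrogens. In that ring, N2 bears a formal negative charge and is bonded to N1 and to the carbonyl carbon. N1 bears a formal positive charge and carries the exocyclic methylene carbon C4 through a double bond. C4, N1 and N2 thus make up a chain of three atoms, and its two ends, C4 and N2, are the atoms that take up new partners. The other molecule is an alkyne. Its C5-C8 triple bond has a methyl group on C8 and a pentafluorophenyl ring on C5.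

The labels in the drawing say what has to happen. C4 bonds to C5 and N2 bonds to C8, so two bonds form, C4-C5 and N2-C8, and each of them reaches from one molecule to the other. C4-N1 drops to a single bond. The drawn product has a double bond between C5 and C8, and the two formal charges are gone from it. The new ring runs through C4, C5, C8, N2 and N1, and it shares N1-N2 with the old ring, which keeps its carbonyl group. The drawn product holds two fused five-membered rings.

Two things stay open: the height of the barrier and the place of the transition state on the path. What follows is electronic energy at B3LYP-D3(BJ)/def2-SVP in the gas phase, with each barrier counted from the complex of the two partners, wherever nothing else is named. Throughout, the bond orders are of Wiberg's kind, in the IAO basis. Along the path the bonds change in one stage.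

How high is the barrier? The calculation gives a barrier of 16.2 kcal/mol above the complex of the two partners, in electronic energy at B3LYP-D3(BJ)/def2-SVP in the gas phase, and beside it stands a barrier of 17.5 kcal/mol above the complex of the two partners, in electronic energy at ωB97M-V/def2-TZVP//B3LYP-D3(BJ)/def2-SVP in the gas phase.

Where does the transition state lie? The transition state is reached at 37% of the stretch of the path in which the bonds change. Judged by how far the bond changes have come at the transition state, 29% on average (under 40% early, over 60% late), the transition state is early; the per cent of the stretch says where it lies on the way, which is another measure.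

What separates C4 from C5, and N2 from C8, further along? Once 50% of the stretch of the path in which the bonds change lies behind, the electronic energy at B3LYP-D3(BJ)/def2-SVP in the gas phase has come to 13.8 kcal/mol above the complex of the two partners; C4-C5 measures 2.00 Å (bond order 0.53), N2-C8 measures 2.10 Å (0.44).

And what do C4-C5 and N2-C8 look like at the close of the stretch? Once 99% of that stretch lies behind, the energy has come to -29.3 kcal/mol; C4-C5 measures 1.54 Å (bond order 0.97), N2-C8 measures 1.47 Å (1.02).

The point at 99% of that stretch is not the path's end: its energy stands 19.5 kcal/mol above the minimum at the product end of the path. The calculation arrives at a reaction energy that comes to -48.8 kcal/mol between the minima at the two ends of the path, in electronic energy at B3LYP-D3(BJ)/def2-SVP in the gas phase.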